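Bonds to make and break, read off `N[C:1](N)=[N:9][C@@H:2](O)[NH2:3]>>N[C:1](N)(/[N:9]=[CH:2]\O)[NH2:3]`: C1-N3 is made, C2-N3 is broken. A carbon-nitrogen bond forms, a carbon-nitrogen bond breaks, a carbon-nitrogen single bond becomes a double bond and a carbon-nitrogen double bond becomes a single bond: this pattern the step shares with the other members of its class, steps that start from one molecule, all from a public data set, all recomputed alike. For the class it counts which bonds change and which of them share an atom, nothing else in the molecule; no member has more than 10 non-hydrogen atoms. The reactant is a guanidine: C1 is its central carbon, with two amino groups and a double bond to N9. N9 carries one substituent, C2, through a single bond. C2 is the stereocentre of the drawing, and its four groups are a hydrogen, a hydroxyl group, the amino nitrogen N3 and N9. N3 bears two hydrogens, and its one bond to a heavy atom runs to C2. The reacting atoms are C1, N9, C2 and N3, with N9 bridging the two carbons, and N3 is the atom that changes partner, passing from one carbon to the other across N9. At the saddle point these atoms form a ring of four atoms. C1-N9 drops to a single bond. C2-N9 rises to a double bond. In the product C1 bears four nitrogens, all through single bonds: its two amino groups, N3 and N9. C2 bears a hydrogen and the hydroxyl group beside its double bond to N9, and it is a stereocentre no longer. Counted from the minimum at the reactant end of the path: electronic energies, gas phase, geometries from B3LYP-D3(BJ)/def2-SVP throughout. -1.4 kcal/mol: by so much this step's barrier moves from B3LYP-D3(BJ)/def2-SVP, 65.7 kcal/mol, to ωB97M-V/def2-TZVP, 64.3 kcal/mol. In its class, 116 steps computed alike, the same change comes to -1.3 kcal/mol in the median and to between -3.4 kcal/mol and +0.4 kcal/mol in eight of ten: this step lies inside that span. A median move of -1.3 kcal/mol is less than the scatter around it: the allowance counts for more than the median; the barrier at ωB97M-V/def2-TZVP of a next step computed alike is estimated by its barrier at B3LYP-D3(BJ)/def2-SVP with the class's median added, give or take 2.1 kcal/mol: eight of ten or more of the counted steps lay inside. This step's own barriers, 65.7 kcal/mol at B3LYP-D3(BJ)/def2-SVP and 64.3 kcal/mol at ωB97M-V/def2-TZVP, differ by 1.4 kcal/mol; the sum with the median, 64.4 kcal/mol, is 0.1 kcal/mol off, within the allowance. This step is itself among the 116 steps counted.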